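`CC(C)[C:2]1=[CH:4][CH2:7][N:6]=[N:8][C@@H:5]1C>>CC(C)/[C:2]([CH:4]=[CH2:7])=[CH:5]\C.[N:6]#[N:8]`

`COC[C:2]1=[CH:4][CH2:7][N:6]=[N:8][C@H:5]1C>>COC/[C:2]([CH:4]=[CH2:7])=[CH:5]\C.[N:6]#[N:8]`

As drawn, from left to right, either reaction is a retro-Diels-Alder loss of dinitrogen from a 3,6-dihydropyridazine to a diene.

The single change between the two structures is the group on C2: the isopropyl member carries an isopropyl group there, and the methoxymethyl member carries a methoxymethyl group, a methylene carbon linked through oxygen to a methyl. Each reactant is a six-membered ring of four carbons and two neighbouring nitrogens. Going round the ring, C2 is double-bonded to C4, C4 is bonded to the methylene carbon C7, and C7 is bonded to N6. N6 is double-bonded to N8, N8 is bonded to C5, and C5, which bears a methyl group and one hydrogen, closes the ring back onto C2. In both reactions two bonds break, C7-N6 and C5-N8, and the ring opens. C4-C2 drops to a single bond, C7-C4 and C2-C5 each rise to a double bond, and N8-N6 rises to a triple bond. The changed group stands on C2, which holds no bond to nitrogen and is next to C5, a carbon whose bond to nitrogen breaks. The products are dinitrogen and an open-chain diene, which keeps the changed group on C2 and the methyl group on C5.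

The kind of energy and the level stay the same throughout: electronic energy, at B3LYP-D3(BJ)/def2-SVP; no lower barrier is named where the two lie within 1.0 kcal/mol; both media are asked on one set of geometries, optimised in the gas phase; the zero of both barriers is the reactant at its lowest located minimum.

In the gas phase the barrier is 9.5 kcal/mol for the isopropyl member and 8.4 kcal/mol for the methoxymethyl member; the gap is 1.1 kcal/mol, and the lower barrier is the methoxymethyl member's.

In a conductor-like polarizable continuum model of acetonitrile the calculation gives 11.5 kcal/mol for the isopropyl member and 10.5 kcal/mol for the methoxymethyl member; with 1.0 kcal/mol between the two, the barriers are too close to call.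

Between the gas phase and the conductor-like model of acetonitrile the two barriers move by +2.0 kcal/mol (the isopropyl member) and +2.1 kcal/mol (the methoxymethyl member); the gap, the methoxymethyl member's barrier less the isopropyl member's, goes from -1.1 kcal/mol to -1.0 kcal/mol: a move of 0.1 kcal/mol.

Across 315 counted pairs of 253 reactions in this class, a gap moves by 0.4 kcal/mol in the median where a barrier moves by 1.9 kcal/mol (sizes alone), and by 0.8 kcal/mol or less in eight pairs of ten; among the 144 pairs with a called gap in the gas phase the order is the same in the conductor-like model of acetonitrile for 124, the other way round for 1 and too close to call for 19; the count holds this pair too.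

For a further pair of this class, carry the gap over from the gas phase to the conductor-like model of acetonitrile unchanged and allow 0.8 kcal/mol, which covers eight cases of ten; a barrier by itself moves by 1.9 kcal/mol in the median, at least twice as far as a gap (0.4 kcal/mol); these numbers are on the change of medium alone, not on how true the continuum model is.

This pair's own move of the gap, 0.1 kcal/mol, lies within the 0.8 kcal/mol of eight in ten; the methoxymethyl member has the lower barrier in the gas phase; in the conductor-like model of acetonitrile the two are too close to call.

How often such an estimate holds was counted on some computed cases of the class; for further cases it may hold less often.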